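Start with what the three paths have in common: one carbon skeleton and one kind of move. The starting sulfoxide is `CC[C:3](CC(F)(F)F)([CH2:8]C)[S@@:9](C)=[O:10]`. Sulfur S9 carries a methyl group and the oxygen O10, and it is bonded to C3, a carbon that also holds two ethyl groups and a methylene capped by the trifluoromethyl group. On every path that oxygen reaches for a hydrogen on a carbon next to C3. Three drawn bonds change each time: one oxygen-hydrogen bond forms, one carbon-hydrogen bond breaks, and C3-S9 breaks. The small molecule `CSO` leaves, and an alkene stays.

The fork is the choice of hydrogen. Path 1 is `CC[C:3](CC(F)(F)F)([CH2:8]C)[S@@:9](C)=[O:10]>>CC/[C:3](CC(F)(F)F)=[CH:8]/C.C[S:9][OH:10]`. It takes H8 from C8, the methylene of an ethyl group: H8-O10 forms, H8-C8 breaks, C8-C3 rises to a double bond, and S9-O10 drops to a single bond. Its alkene is `C/C=C(/CC)CC(F)(F)F`. Path 3 is `CC[C:3](CC)([CH2:2]C(F)(F)F)[S@:9](C)=[O:10]>>CC[C:3](CC)=[CH:2]C(F)(F)F.C[S:9][OH:10]`. Here the hydrogen is H2, on C2, the methylene next to the trifluoromethyl group: H2-O10 forms, H2-C2 breaks, C2-C3 rises to a double bond, and S9-O10 drops to a single bond. That alkene is `CCC(=CC(F)(F)F)CC`. Path 2 is `CC[C:3](CC(F)(F)F)([CH2:8]C)[S@:9](C)=[O:10]>>CC/[C:3](CC(F)(F)F)=[CH:8]\C.C[S:9][OH:10]`. It makes and breaks bonds with the labels of path 1, and it goes by a different name in the alkene: `C/C=C(\CC)CC(F)(F)F` is the other double-bond isomer of the one from path 1. Path 2 and path 3 are drawn from the mirror image of the sulfoxide shown for path 1, but the hand is arbitrary: either enantiomer can take any of the three paths.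

That leaves three questions. How far has each bond come at each transition state? How high is each barrier, counted from one zero? And where do the transition states differ in a way that can be given a number?

One definition comes in here: the bond orders are of Wiberg's kind, in the IAO basis, at B3LYP-D3(BJ)/def2-SVP.

Take path 1. It reaches H8-O10 at 1.30 Å and H8-C8 at 1.31 Å and C3-S9 at 2.53 Å at the transition state of path 1. As for the hydrogen on its way across, at the transition state of path 1, H8-C8 and H8-O10 are about equally far along. The three forming and breaking bonds have made 50% of their change in bond order on average at the transition state of path 1, and the calculation pairs this with a synchronicity of 0.94 at the transition state of path 1. Energies enter now: energies are given in electronic energy at ωB97M-V/def2-TZVP//B3LYP-D3(BJ)/def2-SVP in the gas phase and a barrier is counted from the reactant at its lowest located minimum, unless something else is named. Path 1 has a barrier of 33.0 kcal/mol in electronic energy above the reactant at its lowest located minimum at ωB97M-V/def2-TZVP//B3LYP-D3(BJ)/def2-SVP in the gas phase on path 1.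

Now turn to the hydrogen beside the trifluoromethyl group. Path 3 reaches H2-O10 at 1.27 Å and H2-C2 at 1.33 Å and C3-S9 at 2.49 Å at the transition state of path 3. For this path the bonds line up plainly: at the transition state of path 3, H2-O10, H2-C2 and C3-S9 are about equally far along. The three forming and breaking bonds have made 49% of their change in bond order on average at the transition state of path 3, and the calculation pairs this with a synchronicity of 0.98 at the transition state of path 3. Path 3 has a barrier of 31.2 kcal/mol in electronic energy above the reactant at its lowest located minimum at ωB97M-V/def2-TZVP//B3LYP-D3(BJ)/def2-SVP in the gas phase on path 3.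

Path 2 goes back to H8 and C8, and it reaches H8-O10 at 1.32 Å and H8-C8 at 1.29 Å and C3-S9 at 2.53 Å at the transition state of path 2. For the hydrogen on its way across, H8-C8 and H8-O10 are about equally far along at the transition state of path 2. The three forming and breaking bonds have made 50% of their change in bond order on average at the transition state of path 2, and the calculation pairs this with a synchronicity of 0.94 at the transition state of path 2. Path 2 has a barrier of 32.2 kcal/mol in electronic energy above the reactant at its lowest located minimum at ωB97M-V/def2-TZVP//B3LYP-D3(BJ)/def2-SVP in the gas phase on path 2.

Now set the barriers side by side, starting with paths 3 and 2. The barrier in electronic energy above the reactant at its lowest located minimum at ωB97M-V/def2-TZVP//B3LYP-D3(BJ)/def2-SVP in the gas phase of path 2 and that of path 3 lie 1.0 kcal/mol apart, which counts as about the same. Path 3 and path 2 lie too close to name a winner. Path 1 comes next, against each of the other two. The barrier in electronic energy above the reactant at its lowest located minimum at ωB97M-V/def2-TZVP//B3LYP-D3(BJ)/def2-SVP in the gas phase on path 2, 32.2 kcal/mol, and that on path 1, 33.0 kcal/mol, are about the same. Going from path 3 to path 1 raises the barrier in electronic energy above the reactant at its lowest located minimum at ωB97M-V/def2-TZVP//B3LYP-D3(BJ)/def2-SVP in the gas phase by 1.8 kcal/mol, from 31.2 kcal/mol to 33.0 kcal/mol. Over the series the calculation has a range of 1.8 kcal/mol between the lowest and the highest value of the barrier in electronic energy above the reactant at its lowest located minimum at ωB97M-V/def2-TZVP//B3LYP-D3(BJ)/def2-SVP in the gas phase in the series.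

Where do the transition states part company? The bond to sulfur is the one to compare across the paths. In rising order of the length of C3-S9 at the transition state: path 3, 2.49 Å; path 1, 2.53 Å, and path 2, 2.53 Å, about the same. Position along the path is the next thing to ask about: the transition state is central in all three paths.

What about the two ends of each reaction, the alkene and the small molecule set against the starting sulfoxide? In rising order of the reaction energy in electronic energy between the separate, relaxed molecules of the two sides at ωB97M-V/def2-TZVP//B3LYP-D3(BJ)/def2-SVP in the gas phase: path 1, 12.7 kcal/mol, and path 2, 13.1 kcal/mol, about the same; path 3, 15.7 kcal/mol.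

Last come the energies from the method used for the geometries, for the reader to set beside those already given. Path 1 shows a barrier of 21.5 kcal/mol in electronic energy above the reactant at its lowest located minimum at B3LYP-D3(BJ)/def2-SVP in the gas phase on path 1. Path 3 shows a barrier of 20.5 kcal/mol in electronic energy above the reactant at its lowest located minimum at B3LYP-D3(BJ)/def2-SVP in the gas phase on path 3. Path 2 shows a barrier of 21.0 kcal/mol in electronic energy above the reactant at its lowest located minimum at B3LYP-D3(BJ)/def2-SVP in the gas phase on path 2.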